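Let us draw the reactant on the board and read it before we do anything else: `COC[C@@H:2]1[C:9](=O)[CH:8]=[C:3]1OC`. The drawing shows a ring of four carbon atoms. C2 is the saturated ring carbon, and it carries a hydrogen and a methoxymethyl group. The oxygen of that group reaches C2 through a methylene carbon. Next to C2 on one side stands C9, the carbonyl carbon. On the other side stands C3, which carries a methoxy group with its oxygen attached directly. C8 carries a hydrogen and is drawn doubly bonded to C3.

Now we mark what changes. C9-C2 breaks, and the ring opens there. C3-C2 rises to a double bond. C9-C8 rises to a double bond as well, and C8-C3 drops to a single bond. The oxygen on C9 stays in place, and the chain ends in a ketene unit.

Where, then, is the fork? We have the same bonds on both paths, and the paths differ by the geometry of the new alkene. The Z-alkene path ends at `COC/C=C(/C=C=O)OC`, and the E-alkene path ends at `COC/C=C(\C=C=O)OC`.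

From the structures alone, a forecaster can still argue its way to a choice. The forecaster assumed that the opening would be conrotatory, with the methoxymethyl group turning outward or inward. The forecaster reasoned that outward rotation would give the Z-alkene and that inward rotation would give the E-alkene. It reasoned that inward rotation would push the electrons of the group toward the breaking bond and into the space of the forming ketene end. It argued that the ether oxygen would have no acceptor orbital to rescue the inward path. It judged that the contact between the two groups across the new double bond would still be remote at the transition state. The forecaster expected that the Z-alkene path would have the lower barrier.

We turn to the calculation, and what follows is electronic energy at ωB97M-V/def2-TZVP on geometries from B3LYP-D3(BJ)/def2-SVP in the gas phase wherever nothing else is named, with each barrier counted from the reactant at its lowest located minimum. On the two barriers, the blind forecast that the Z-alkene path would have the lower barrier does not hold: the barrier in electronic energy above the reactant at its lowest located minimum at ωB97M-V/def2-TZVP//B3LYP-D3(BJ)/def2-SVP in the gas phase on the E-alkene path, 26.6 kcal/mol, and that on the Z-alkene path, 26.4 kcal/mol, are about the same.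

Let us write the gap itself on the board: the barrier in electronic energy above the reactant at its lowest located minimum at ωB97M-V/def2-TZVP//B3LYP-D3(BJ)/def2-SVP in the gas phase of the Z-alkene path and that of the E-alkene path lie 0.2 kcal/mol apart, which counts as about the same. The Z-alkene path and the E-alkene path lie too close to name a winner.

What do the two transition states look like? We take the bond that breaks, C9-C2, and here the bond orders are of Wiberg's kind, in the IAO basis, at B3LYP-D3(BJ)/def2-SVP. The share of its change in bond order that C9-C2 has made at the E-alkene transition state, 62%, and that at the Z-alkene transition state, 59%, are about the same. As for position along each path, the Z-alkene transition state is central, and the E-alkene transition state is late.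

Now we move to the product side and set the two open-chain molecules next to each other. The reaction energy in electronic energy between the separate, relaxed molecules of the two sides at ωB97M-V/def2-TZVP//B3LYP-D3(BJ)/def2-SVP in the gas phase on the E-alkene path, 2.5 kcal/mol, is lower than that on the Z-alkene path, 6.4 kcal/mol.

One more comparison belongs on the board, from the method that gave us the geometries: the barrier in electronic energy above the reactant at its lowest located minimum at B3LYP-D3(BJ)/def2-SVP in the gas phase on the E-alkene path, 24.9 kcal/mol, and that on the Z-alkene path, 24.2 kcal/mol, are about the same.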